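I begin with what is drawn. `Fc1cc2c(nc1[N:8]1[CH2:1]C(C)(N)C1)n(cc(C(=O)O)c2=O)CC.c1ccc2C(=O)[N:3]([O:7])C(c2c1)=O>>O=C(O)c1cn(CC)c2c(c1=O)cc(F)c([N:8]1C[C@@](C)([CH:1]1)N)n2.c1c2c(ccc1)C([N:3](C2=O)[OH:7])=O`. On the left, the substrate holds a four-membered ring with N8 in it. C1 stands next to N8 in that ring and bears H1. In the phthalimide oxyl, O7 is bonded to N3. On the right, the former H1 is bonded to O7. C1-H1 breaks. H1-O7 forms.

This is a hydrogen atom transfer to the phthalimide N-oxyl radical.

The forecaster was shown the drawings, the bonds that change, the method and the questions, but no number. The forecaster reasoned that the new oxygen-hydrogen bond would be fairly weak for its type, in the mistaken belief that the carbonyl groups destabilise it; in fact they destabilise the oxyl radical and make the bond strong for a hydroxylamine. The forecaster argued that the driving force would then depend on the weakness of C1-H1. A neighbouring nitrogen should weaken such a bond by donating its lone pair. The forecaster expected that help to be reduced in two ways. The lone pair of N8 should be partly delocalised into the fluorinated ring system, and the four-membered ring should resist flattening at C1. The polar match should also be only moderate. The forecaster expected a barrier above that of an open-chain amine and below that of an unactivated alkane carbon. The forecaster pictured a nearly central transition state with a slight late shift. The forecaster expected H1-O7 to be somewhat shorter than C1-H1 there, because an equilibrium oxygen-hydrogen bond should be shorter than a carbon-hydrogen bond.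

Now I turn to the calculation.

Both geometries and energies were obtained with OrbMol v2, a neural network potential. The potential was fitted to ωB97M-V/def2-TZVPD. Electronic energies were corrected by a small network taught on similar steps at the potential's target DFT level. Gas-phase electronic energy is meant, counted from the complex of both partners.

How high is the step? I commit to the computed value, an activation barrier of 20.8 kcal/mol. The blind forecast of 14.0 kcal/mol for the barrier lay 6.8 kcal/mol too low. Across the whole step I note a 10.3 kcal/mol reaction energy between the path's two minima, with the products still together as one complex. The start is one located arrangement of the partners, in one conformer, which need not be the lowest.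

Next I look at the ring bond beside the transferring hydrogen. Three pictures give N8-C1 of length 1.46 Å at the reactant end, an N8-C1 distance of 1.40 Å at the saddle and an N8-C1 distance of 1.37 Å at the end of the path.

Then I check the oxyl side. Here I read an N3-O7 distance of 1.25 Å at the start of the path, an N3-O7 distance of 1.33 Å at the saddle and an N3-O7 distance of 1.36 Å at the product end of the path.

Now the breaking bond. In the reactant I find C1-H1 measuring 1.09 Å at the path's start. The saddle point has C1-H1 of length 1.30 Å in the transition structure, and the forecast of 1.30 Å for C1-H1 was right to the printed digit.

The forming bond remains. In the product I read an H1-O7 distance of 0.98 Å in the path's last minimum. The computed saddle point shows H1-O7 at 1.25 Å. The forecast of 1.21 Å for H1-O7 lay 0.04 Å too short. Electronic energies hold no zero-point energy, while a hydrogen moves in this step.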